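As a bench chemist I start with the drawing: `Fc1cccc([C:2]#[N+:4][N-:1][C:5](c2ccccc2)=[O:6])c1>>Fc1cccc(-[c:2]2[o:6][c:5](-c3ccccc3)[n:1][n:4]2)c1`. On the left, C2 carries a fluorine-bearing phenyl ring and is drawn with a triple bond to N4. N4 has the formal plus charge and N1 next to it the formal minus. N1 sits on C5, the carbonyl carbon of a benzoyl group, so C5 carries a plain phenyl ring and a double bond to O6. As drawn, from left to right, this step is a ring closure of an N-acyl nitrile imine to a 1,3,4-oxadiazole. The product is a five-membered ring, and both aryl groups stay on as its substituents.

What has to happen at the atoms? C2-O6 forms, and it is the one new bond on the drawing. No bond is drawn as breaking. C5-O6 drops to a single bond, N1-C5 rises to a double bond, and C2-N4 drops from triple to double. That leaves some plain questions. How close are C2 and O6 at the transition state? How far has the new bond come there, and where do its neighbours stand? Does either end of the new bond change its charge on the way?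

For the new bond, the calculation has C2-O6 at 2.30 Å at the transition state, and C2-O6 at 1.36 Å at the product end of the path. By bond order is meant the Wiberg bond order in the IAO basis, by charge the IAO charge, at B3LYP-D3(BJ)/def2-SVP. The optimised structure has C2-O6 with a bond order of 0.21 at the transition state, and C2-O6 has covered 16% of the way to its product bond order. Its neighbours in the chain show N1-C5 with a bond order of 1.20, C2-N4 with a bond order of 2.20 and C5-O6 with a bond order of 1.60. Where does that put the saddle point between the two ends? The transition state is early, and the path has a single stage.

Now the charges. The carbon end has 0.10 e on C2 at the reactant end of the path and 0.19 e on C2 at the transition state. The oxygen end has -0.48 e on O6 at the reactant end of the path and -0.47 e on O6 at the transition state.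

How high is the climb, and where does the step end? What follows is free energy (harmonic, 1 atm) at PBE0-D3(BJ)/def2-TZVP on geometries from B3LYP-D3(BJ)/def2-SVP in the gas phase wherever nothing else is named, with each barrier counted from the minimum at the reactant end of the path. To close the ring, the calculation puts up a barrier of 7.1 kcal/mol in free energy (harmonic, 1 atm) above the minimum at the reactant end of the path at PBE0-D3(BJ)/def2-TZVP//B3LYP-D3(BJ)/def2-SVP in the gas phase. The step finishes with a reaction energy in free energy (harmonic, 1 atm) between the minima at the two ends of the path at PBE0-D3(BJ)/def2-TZVP//B3LYP-D3(BJ)/def2-SVP in the gas phase that comes to -34.4 kcal/mol.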